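Question: which bonds change in each of the two rearrangements drawn below, what is present at the end that was absent at the start, and what does the calculation find for each and for the two side by side?

The first reaction is `C1N[CH2:8][C@H:3]([OH:2])[C:7]1=[O:11]>>C1N[CH2:8][C:7]1([OH:11])[CH:3]=[O:2]` and the second reaction is `OC[C:9](=[O:12])[CH:13](O)[O:5]O>>OC[C:9]1([O:5]O)[O:12][CH:13]1O`.

What goes into the first reaction is `C1N[CH2:8][C@H:3]([OH:2])[C:7]1=[O:11]`, a single molecule. It is a saturated ring of five atoms, four carbons and one nitrogen. The nitrogen is a secondary amine and stands between two methylene groups, one of them C8. C8 is bonded to C3, a carbon that carries one hydrogen and the hydroxyl group made of O2 and H2. C3 is bonded in turn to C7, the carbonyl carbon of a ketone whose oxygen is O11, and C7 completes the ring through the unlabelled methylene group next to nitrogen. The alcohol carbon and the ketone carbon are neighbours in the ring. Two bonds break and two form. C3-C8 breaks and C8-C7 forms: the methylene carbon C8 leaves the alcohol carbon and attaches itself to the carbonyl carbon beside it. O2-H2 breaks and O11-H2 forms: the hydrogen passes from the old hydroxyl oxygen to the old carbonyl oxygen. O2-C3 rises to a double bond, and C7-O11 drops to a single bond. At the saddle point the reacting atoms form a ring of six atoms: C8, C3, O2, H2, O11 and C7. What comes out is `C1N[CH2:8][C:7]1([OH:11])[CH:3]=[O:2]`. C3 has left the ring and is attached to C7 as an aldehyde group, with O2 as its oxygen. C7 is now a ring carbon with four substituents, among them the hydroxyl group of O11 and the former H2. The ring has four atoms, three carbons and the nitrogen, where there were five at the start. Ketone and secondary alcohol have become aldehyde and tertiary alcohol; the amine is untouched.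

All barriers here stand at ωB97M-V/def2-TZVP on geometries from B3LYP-D3(BJ)/def2-SVP in the gas phase; each barrier is counted from the minimum at the reactant end of the path. A frequency calculation at B3LYP-D3(BJ)/def2-SVP gives the zero-point and thermal terms; the temperature is 298.15 K. The barrier of the first reaction, kind by kind, in kcal/mol: 54.7 (electronic energy), 52.1 (with zero-point energy), 51.8 (enthalpy), 52.4 (free energy, harmonic, 1 atm), 52.3 (free energy, low modes after Grimme, 1 M).

The second reaction starts from `OC[C:9](=[O:12])[CH:13](O)[O:5]O`, an open chain of three carbons. The middle carbon C9 is a ketone carbon with O12 as its oxygen. On one side it bears a hydroxymethyl group, which takes no part. On the other side stands C13, which carries one hydrogen, a hydroxyl group and a hydroperoxy group bound through O5. Two bonds form and one breaks. C13-O5 breaks and C9-O5 forms: the hydroperoxy group moves whole from C13 to the neighbouring carbonyl carbon. C13-O12 forms, and C9-O12 drops to a single bond: the carbonyl oxygen bridges the two carbons. At the saddle point the reacting atoms form a ring of four atoms, C9, O5, C13 and O12. The product is `OC[C:9]1([O:5]O)[O:12][CH:13]1O`. It holds a ring of three atoms, an epoxide, which the reactant lacked. C9 bears the hydroperoxy group and the hydroxymethyl group; C13 keeps its hydrogen and its hydroxyl group. The ketone is gone. Every bond to hydrogen in the reactant is still there in the product, between the same atoms.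

From electronic energy to free energy, the second reaction's barrier in kcal/mol reads 54.1 (electronic energy), 52.4 (zero-point energy added), 52.2 (enthalpy), 53.2 (free energy, harmonic, 1 atm), 52.8 (free energy, low modes after Grimme, 1 M). A move of the standard state from 1 atm to 1 M changes neither free-energy barrier: one species goes in and one saddle point comes out in each reaction. The low modes' treatment after Grimme moves the first reaction's barrier by about -0.1 and the second's by about -0.5 kcal/mol in the last step, apart from the standard state.

The first molecule contains nitrogen, the second none; the second contains an oxygen-oxygen bond, the first none. In the first reaction the shifting group is a ring carbon, a ring of five becomes a ring of four, and a new carbonyl group appears in place of the old one. In the second reaction the shifting group is bound through oxygen, an open chain acquires a ring of three, and the carbonyl group disappears. Both drawings show a group that shifts from a carbon bearing oxygen to the carbonyl carbon next to it, and in both the carbonyl double bond ends as a single bond.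

Read off the lists of changing bonds, one or more of the bonds that form or break in the first reaction end at a hydrogen atom, in the second reaction none does; both start from one molecule and end as one. For the ring contraction with its travelling hydrogen and for the epoxide closure, adding zero-point energy moves the first reaction's barrier by -2.6 and the second reaction's by -1.7 kcal/mol: the first reaction's step is the lower by 0.9 kcal/mol. Counting the bonds to hydrogen off the drawings gives seven in the hydroxy ketone and six in the hydroperoxide, and above 2,500 cm-1 the first reaction has seven modes in the reactant and six at the saddle point, the second six and six; in both the first count equals the number of bonds to hydrogen atoms. O2-H2 breaks and O11-H2 forms in the ring contraction, and in the calculation the modes above 2,500 cm-1 move the first reaction's barrier by -5.1 and the second's by -0.2 kcal/mol: the first reaction's part is the lower by 4.9 kcal/mol; all other modes together move the first's by +2.5 and the second's by -1.5 kcal/mol. Here, as in 79 of 100 pairs of this kind, the reaction with a hydrogen among the atoms whose bonds form or break has the lower zero-point step. The modes above 2,500 cm-1 are the stretches of the bonds to hydrogen; in the first reaction the hydrogen whose bond breaks has no such stretch at the saddle point, and that stretch's zero-point energy comes off the barrier. Next to other hydrogen transfers from oxygen to oxygen within one molecule, -2.6 kcal/mol is the first reaction's zero-point step; the 445 reactions from one molecule, where a hydrogen goes from oxygen to oxygen, have a median of -3.3, with the first tenth at -4.4 and the last at -1.8 kcal/mol: it lies between the two tenths. For the epoxide closure and its relatives, -1.7 kcal/mol is the second reaction's zero-point step; the 2,894 reactions from one molecule with no hydrogen among the atoms whose bonds form or break, whose changing bonds close a ring of four, have a median of -1.9, with the first tenth at -3.3 and the last at -0.8 kcal/mol: it lies between the two tenths. Ring contraction and epoxide closure set side by side, in electronic energy and in free energy (low modes after Grimme, 1 M) alike the two barriers lie within 1.0 kcal/mol of each other.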